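`Br/[CH:6]=[CH:1]/[CH:8]=[CH2:4].CC(=O)/[CH:2]=[CH:3]/Cl`

The bonds change within a ring of six atoms, C4, C8, C1, C6, C3 and C2, closed at an endo saddle point with the diene s-cis. The diene `[CH2:4]=[CH:8]/[CH:1]=[CH:6]/Br` brings the chain from C4 to C6, with bromine on C6. Its partner `CC(=O)/[CH:2]=[CH:3]/Cl` brings C2, which bears the acetyl group, and C3, which bears chlorine. In the drawn structures C4-C2 forms and C6-C3 forms. C4-C8, C1-C6 and C2-C3 each drop to a single bond, and C8-C1 rises to a double bond. The outcome is the cyclohexene `CC(=O)[C@H]1CC=C[C@@H](Br)[C@@H]1Cl`.

How high is the barrier of this step, and how does its value depend on the kind of energy quoted and on the level applied to the same geometries? A convention has to be fixed at this point: the level is ωB97M-V/def2-TZVP//B3LYP-D3(BJ)/def2-SVP in the gas phase and the energies are given in electronic energy, unless something else is named; a barrier is counted from the separated molecules. Under that convention the saddle point stands at a barrier of 17.6 kcal/mol in electronic energy above the separated molecules at ωB97M-V/def2-TZVP//B3LYP-D3(BJ)/def2-SVP in the gas phase.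

The kinds of energy can then be taken in turn. With vibrations included at their lowest level, the computed value is a barrier of 19.3 kcal/mol in electronic energy with zero-point energy above the separated molecules at ωB97M-V/def2-TZVP//B3LYP-D3(BJ)/def2-SVP in the gas phase. The thermal terms lead to a barrier of 18.4 kcal/mol in enthalpy above the separated molecules at ωB97M-V/def2-TZVP//B3LYP-D3(BJ)/def2-SVP in the gas phase. As for the size of that correction, going from electronic energy to enthalpy at B3LYP-D3(BJ)/def2-SVP in the gas phase moves the barrier, counted from the separated molecules, by 0.9 kcal/mol, which counts as about the same. The next kind is the one that a rate depends on, and the calculation finds a barrier of 32.9 kcal/mol in free energy (harmonic, 1 atm) above the separated molecules at ωB97M-V/def2-TZVP//B3LYP-D3(BJ)/def2-SVP in the gas phase. On the correction itself, going from electronic energy to free energy (harmonic, 1 atm) at B3LYP-D3(BJ)/def2-SVP in the gas phase raises the barrier, counted from the separated molecules, by 15.3 kcal/mol. Treating the low modes differently yields a barrier of 33.7 kcal/mol in free energy (low modes after Grimme, 1 atm) above the separated molecules at ωB97M-V/def2-TZVP//B3LYP-D3(BJ)/def2-SVP in the gas phase. There remains the reference concentration. The standard state of a free energy for dissolved species takes every species at a concentration of one mole per litre, in place of the pressure of one atmosphere used for gases. In that state the harmonic treatment comes to a barrier of 31.0 kcal/mol in free energy (harmonic, 1 M) above the separated molecules at ωB97M-V/def2-TZVP//B3LYP-D3(BJ)/def2-SVP in the gas phase.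

What do other levels make of the same geometries? Side by side, keeping the structures of the saddle point and of the minima on both sides as B3LYP-D3(BJ)/def2-SVP gave them, the barrier in electronic energy above the separated molecules in the gas phase is 11.2 kcal/mol at B3LYP-D3(BJ)/def2-SVP, 17.1 kcal/mol at M06-2X/def2-TZVP, 16.4 kcal/mol at ωB97X-D/def2-SVP and 17.6 kcal/mol at ωB97M-V/def2-TZVP. Measured against the level of the geometry, set against B3LYP-D3(BJ)/def2-SVP, M06-2X/def2-TZVP//B3LYP-D3(BJ)/def2-SVP raises the barrier, counted from the separated molecules, by 5.9 kcal/mol, both in electronic energy in the gas phase. Likewise, set against B3LYP-D3(BJ)/def2-SVP, ωB97X-D/def2-SVP//B3LYP-D3(BJ)/def2-SVP raises the barrier, counted from the separated molecules, by 5.3 kcal/mol, both in electronic energy in the gas phase. What these comparisons show is the spread of values for one saddle point; they carry no judgement among the levels. Returning to the convention of this discussion, with both refinements of the free energy applied, the step has a barrier of 31.8 kcal/mol in free energy (low modes after Grimme, 1 M) above the separated molecules at ωB97M-V/def2-TZVP//B3LYP-D3(BJ)/def2-SVP in the gas phase.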